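`[CH2:6]=[CH:1][CH:9]=[O:5].CO[CH:3]=[CH2:2]`

A methoxy group sits on C3 of `[CH2:2]=[CH:3]OC`, and C2, the other alkene carbon, bears only hydrogens. In `[CH2:6]=[CH:1][CH:9]=[O:5]` the carbonyl oxygen O5 sits on C9, and C9 is joined to C1, the inner carbon of a vinyl group that ends in the methylene carbon C6. The step as drawn is `[CH2:6]=[CH:1][CH:9]=[O:5].CO[CH:3]=[CH2:2]>>CO[C@H:3]1[O:5][CH:9]=[CH:1][CH2:6][CH2:2]1`. As drawn, from left to right, this step is a hetero-Diels-Alder reaction of a heterodiene with an alkene. Two bonds form, C6-C2 and O5-C3, and they close a six-membered ring in which C3 keeps its methoxy group. C1-C9 rises to a double bond, while C6-C1, C9-O5 and C2-C3 each drop to a single bond.

The forecaster reasoned that the methoxy group on C3 would push electron density onto C2 and that C6 would be the electrophilic end of the enal. The forecaster expected C6-C2 to change before O5-C3 for that reason. The forecaster reasoned that a reaction forming two new sigma bonds would be exothermic and would have an early transition state. It expected a single stage with no hidden intermediate, since a zwitterionic alternative should not be stable. The forecaster judged the height of the barrier from the two simple partners with no catalyst present.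

Here the level is B3LYP-D3(BJ)/def2-SVP in the gas phase, energies are told in electronic energy and a barrier is measured from the complex of the two partners, save where something else is named. Charges are IAO charges and bond orders are Wiberg bond orders in the IAO basis. The pairs to watch are C6 with C2 and O5 with C3: the point at 26% of the stretch of the path in which the bonds change has an electronic energy at B3LYP-D3(BJ)/def2-SVP in the gas phase of 11.8 kcal/mol above the complex of the two partners, with 2.13 Å for C6-C2 (bond order 0.34), 2.57 Å for O5-C3 (0.09).

Where does the transition state lie? 36% of the stretch of the path in which the bonds change lies before the transition state. How high does it stand? The calculation finds a barrier of 18.2 kcal/mol in electronic energy above the complex of the two partners at ωB97M-V/def2-TZVP//B3LYP-D3(BJ)/def2-SVP in the gas phase. Beside it stands a barrier of 13.4 kcal/mol in electronic energy above the complex of the two partners at B3LYP-D3(BJ)/def2-SVP in the gas phase. The blind forecast of 21.0 kcal/mol for the barrier in electronic energy above the complex of the two partners at B3LYP-D3(BJ)/def2-SVP in the gas phase turned out 7.6 kcal/mol too high. On the position of this saddle point, the blind forecast that the transition state would be early holds: the two forming bonds have made 34% of their change in bond order at the transition state, on average: by that measure (under 40% early, over 60% late) it is early; where it lies on the way, in per cent of the stretch, is another measure.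

Do C6-C2 and O5-C3 change together or one after the other? The blind forecast that C6-C2 would change before O5-C3 along the path holds: along the path C6-C2 changes before O5-C3. C6-C2 reaches half of its change at 35% of the stretch of the path in which the bonds change, and O5-C3 reaches half of its change at 69% of that stretch. As for the shape of the path, the blind forecast that the path would run in one stage holds: along the path the bonds change in one stage.

The atoms to look at next are O5 and C3: the point at 96% of the stretch of the path in which the bonds change has an electronic energy at B3LYP-D3(BJ)/def2-SVP in the gas phase of 16.2 kcal/mol below the complex of the two partners, with 1.54 Å for C6-C2 (bond order 0.99), 1.63 Å for O5-C3 (0.78). From the point at 96% of that stretch the energy has 14.9 kcal/mol yet to fall to the minimum at the product end of the path. The step comes out with a -31.1 kcal/mol reaction energy in electronic energy between the minima at the two ends of the path at B3LYP-D3(BJ)/def2-SVP in the gas phase.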